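Look at the reactant with me, `[H]/N=[C:7](\[O:2]C)[C:4](C)=[CH2:8]`, and read off what sits where. C7 is the carbon of the carbon-nitrogen double bond; it carries the methoxy oxygen O2 and is joined to C4. C4 bears a methyl group and a double bond to the terminal methylene carbon C8. Now the product, `C[O:2][CH2:8][C:4](C)=[C:7]=N`. The oxygen has changed its place: C8-O2 forms and O2-C7 breaks. Among the carbon atoms, C8-C4 drops to a single bond and C4-C7 rises to a double bond, so C7 ends up with double bonds on both sides. Which atoms have to meet at the saddle point? O2, C7, C4 and C8, and they make a ring of four atoms.

What would you say from the structures alone? A forecaster who saw no number tried it. The forecaster reasoned that nothing is charged, so the oxygen should cross the three-carbon unit as a nearly neutral group. It reasoned that a shift of this kind through a four-membered arrangement would be geometrically and electronically costly, so the barrier should be large. The forecaster thought that the reactant gives up its conjugation for a cumulated system, so the transition state should be late. The forecaster expected the bond from oxygen to C7 to loosen first, because that loosening would make C8 ready for attack, and it expected the new bond to come only afterwards. The forecaster judged that the methyl group on C4 would not be enough to open an ionic detour, so everything should happen in one continuous stage.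

Now let us walk the path. Two conventions come along: energies are given in electronic energy at B3LYP-D3(BJ)/def2-SVP in the gas phase, unless something else is named, and a barrier is counted from the minimum at the reactant end of the path, and bond orders are Wiberg bond orders in the IAO basis.

Where do the oxygen and its two carbon partners stand at the start of the stretch? In the calculation, 2% into the stretch of the path in which the bonds change, the electronic energy at B3LYP-D3(BJ)/def2-SVP in the gas phase stands at 29.8 kcal/mol above the minimum at the reactant end of the path; C8-O2 is 2.30 Å long (bond order 0.02), O2-C7 is 1.43 Å long (0.94).

Next, keep your eye on the same two distances and go to the top of the profile. There, 49% into that stretch the energy stands at 73.0 kcal/mol; C8-O2 is 1.85 Å long (bond order 0.52), O2-C7 is 1.75 Å long (0.52). And where is the saddle point itself? The computed path answers that the transition state comes at 49% of the stretch of the path in which the bonds change.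

How high is the top? The path's own level gives a barrier in electronic energy above the minimum at the reactant end of the path at B3LYP-D3(BJ)/def2-SVP in the gas phase that comes to 73.0 kcal/mol. A second level on the same geometries yields a barrier in electronic energy above the minimum at the reactant end of the path at ωB97M-V/def2-TZVP//B3LYP-D3(BJ)/def2-SVP in the gas phase that comes to 76.2 kcal/mol.

Time to settle accounts. On the height, the blind forecast of 48.0 kcal/mol for the barrier in electronic energy above the minimum at the reactant end of the path at B3LYP-D3(BJ)/def2-SVP in the gas phase came out 25.0 kcal/mol too low. The blind forecast that the transition state would be late does not hold: judged by how far the bond changes have come, the transition state is central. Now the sequence of the two bonds to oxygen: the forecast that O2-C7 would change before C8-O2 along the path stays open: the calculation does not settle it. As for the shape of the path, the forecast that the path would run in one stage holds: along the path the bonds change in one stage.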